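`[BH3-:7][NH3+:9].FC(F)[C:5](c1ccccc1Cl)=[O:8]>>[BH2:7][NH2:9].FC(F)[C@H:5](c1ccccc1Cl)[OH:8]`

`[BH3-:7][NH3+:9].COC(OC)[C:5](C(F)F)=[O:8]>>[BH2:7][NH2:9].COC(OC)[C@@H:5](C(F)F)[OH:8]`

The pair shown is made of two reactions of a single class: from left to right as drawn, a transfer of two hydrogens from an amine borane to a carbonyl group each time.

Both members start from the same amine borane on the left-hand side, with H7 on B7 and H9 on N9. The second molecule on that side, in both, is a ketone whose carbonyl carbon C5 is double-bonded to O8 and carries a difluoromethyl group. On the right-hand side of each reaction stand two molecules: the boron-nitrogen compound that remains of the amine borane, with B7 bonded to N9, and a secondary alcohol. The right-hand side has two bonds that the left-hand side has not: H7-C5 forms and H9-O8 forms. Two bonds are gone: B7-H7 breaks and H9-N9 breaks. C5-O8 drops to a single bond. One group differs between the members. The 2-chlorophenyl member has a benzene ring bonded to C5 through a ring carbon, with chlorine on the neighbouring ring carbon. The dimethoxymethyl member has, at that place, a carbon bearing two methoxy groups and one hydrogen. On both sides of each reaction the changed group sits on C5, an atom whose bonds change, and it is bonded to no other such atom; B7 and N9 belong to the other molecule.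

One definition serves both members: right-hand side less left-hand side, taken between the separate, relaxed molecules of the two sides; which member has the lower, that is the more negative, reaction energy is said only for differences above 1.0 kcal/mol; structures are not part of the comparison: reactants and products are those of B3LYP-D3(BJ)/def2-SVP, and so are the harmonic frequencies; the four reaction energies are computed at B3LYP-D3(BJ)/def2-SVP for the gas phase; the zero-point-corrected energy of a molecule is its electronic energy together with what its harmonic vibrations hold at absolute zero.

The 2-chlorophenyl member has a reaction energy of -27.6 kcal/mol in electronic energy, the dimethoxymethyl member one of -31.1 kcal/mol: a difference of 3.5 kcal/mol, and the dimethoxymethyl member lies lower.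

Taken in the zero-point-corrected energy, the reaction energy is -26.2 kcal/mol in the 2-chlorophenyl member's case and -29.3 kcal/mol in the dimethoxymethyl member's; the difference comes to 3.1 kcal/mol, and the lower value belongs to the dimethoxymethyl member.

The dimethoxymethyl member's reaction energy less the 2-chlorophenyl member's equals the energy of an exchange on paper, in which the dimethoxymethyl member's reaction runs forwards and the 2-chlorophenyl member's backwards.

Between electronic energy and the zero-point-corrected energy the shifts in reaction energy are +1.4 kcal/mol for the 2-chlorophenyl member, +1.8 kcal/mol for the dimethoxymethyl member: the difference goes from -3.5 kcal/mol to -3.1 kcal/mol, a change of 0.4 kcal/mol.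

Within the class (271 counted pairs from 249 reactions), a reaction energy shifts by 1.5 kcal/mol in the median, a difference by 0.2 kcal/mol (sizes only); eight in ten differences change by 0.4 kcal/mol at most; a lower member can be named in electronic energy in 198 pairs: in the zero-point-corrected energy the same member is lower in 186, the other in none, and the call is too close in 12; this pair is part of that count.

Looking ahead to the next pair of this class, carry the difference in electronic energy over unchanged; eight times out of ten the difference in the zero-point-corrected energy lies within 0.4 kcal/mol of that; the ranking is kept in 186 of 198 ranked pairs; for a single reaction energy the median shift is 1.5 kcal/mol, two times the difference's 0.2 kcal/mol or more; agreement between the two settings is counted; the accuracy of the harmonic treatment is a separate matter.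

This pair: a change of 0.4 kcal/mol in the difference, within the 0.4 kcal/mol that covers eight pairs in ten; and the dimethoxymethyl member keeps the lower reaction energy from electronic energy to the zero-point-corrected energy.

How often such an estimate holds was counted on some computed cases of the class; for further cases it may hold less often.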